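How high is the barrier of this step, and which of the many numbers quoted for one saddle point is "the barrier"?

Let us start with what the drawing tells us, before any energy comes into it. In the reactant `[C-:7]#[N+:2][c:6]1cccc(COC)c1` the ring carbon C6 carries N2, and N2 is triple-bonded to the terminal carbon C7, with a formal plus charge on N2 and a formal minus charge on C7. The ring also bears a methoxymethyl group, meta to C6. In the product `COCc1ccc[c:6]([C:7]#[N:2])c1` the ring carbon C6 carries C7, and the chain ends at N2. On going across, C6-C7 forms and C6-N2 breaks.

As drawn, from left to right, this step is a rearrangement of an isocyanide to a nitrile.

From the structures alone, the forecaster pictured C6 bridging N2 and C7 sideways. It reasoned that the cost would come from bending the linear arrangement at N2 and from losing part of C6-N2 before C6-C7 has formed. It thought that the ring should ease the bridged arrangement a little. It judged that the methoxymethyl group would hardly touch either the barrier or the reaction energy. On the energy of the step, the forecaster reasoned that a nitrile would be clearly more stable than a formally charge-separated isocyanide.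

Now we need a convention for the numbers. Barriers are counted from the reactant at its lowest located minimum; unless something else is named they are given in electronic energy, in the gas phase, at ωB97M-V/def2-TZVP//B3LYP-D3(BJ)/def2-SVP.

For this saddle point the calculation gives a barrier in electronic energy above the reactant at its lowest located minimum at ωB97M-V/def2-TZVP//B3LYP-D3(BJ)/def2-SVP in the gas phase that comes to 37.2 kcal/mol. The blind forecast of 37.0 kcal/mol for the barrier in electronic energy above the reactant at its lowest located minimum at ωB97M-V/def2-TZVP//B3LYP-D3(BJ)/def2-SVP in the gas phase came out 0.2 kcal/mol too low, which counts as a hit.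

Across to the product side, the computed figure is a reaction energy in electronic energy between the separate, relaxed molecules of the two sides at ωB97M-V/def2-TZVP//B3LYP-D3(BJ)/def2-SVP in the gas phase that comes to -19.7 kcal/mol. The blind forecast of -21.0 kcal/mol for the reaction energy in electronic energy between the separate, relaxed molecules of the two sides at ωB97M-V/def2-TZVP//B3LYP-D3(BJ)/def2-SVP in the gas phase came out 1.3 kcal/mol too low, which counts as a hit.

So far we have quoted one kind of energy. Keep the same saddle point and go through the others one at a time. Include the zero-point energy and we have a barrier in electronic energy with zero-point energy above the reactant at its lowest located minimum at ωB97M-V/def2-TZVP//B3LYP-D3(BJ)/def2-SVP in the gas phase that comes to 35.5 kcal/mol.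

The enthalpy of activation is the difference in enthalpy between the saddle point and the reactant: the electronic energy difference corrected for zero-point energy and for thermal energy of motion.

Here that quantity appears as a barrier in enthalpy above the reactant at its lowest located minimum at ωB97M-V/def2-TZVP//B3LYP-D3(BJ)/def2-SVP in the gas phase that comes to 35.4 kcal/mol. Free energy comes next, with a barrier in free energy (harmonic, 1 atm) above the reactant at its lowest located minimum at ωB97M-V/def2-TZVP//B3LYP-D3(BJ)/def2-SVP in the gas phase that comes to 35.7 kcal/mol. The other standard state gives a barrier in free energy (harmonic, 1 M) above the reactant at its lowest located minimum at ωB97M-V/def2-TZVP//B3LYP-D3(BJ)/def2-SVP in the gas phase that comes to 35.7 kcal/mol. The treatment of low modes gives a barrier in free energy (low modes after Grimme, 1 atm) above the reactant at its lowest located minimum at ωB97M-V/def2-TZVP//B3LYP-D3(BJ)/def2-SVP in the gas phase that comes to 35.7 kcal/mol. With both of these choices applied, the calculation arrives at a barrier in free energy (low modes after Grimme, 1 M) above the reactant at its lowest located minimum at ωB97M-V/def2-TZVP//B3LYP-D3(BJ)/def2-SVP in the gas phase that comes to 35.7 kcal/mol.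

The second thing we can vary is the method, while the structures stay as they are. On the geometries optimised at B3LYP-D3(BJ)/def2-SVP, the saddle point's and those of the minima on both sides, the barrier in electronic energy above the reactant at its lowest located minimum in the gas phase comes to 42.2 kcal/mol at B3LYP-D3(BJ)/def2-SVP, 38.4 kcal/mol at M06-2X/6-31G(d), 38.1 kcal/mol at M06-2X/def2-TZVP, 42.2 kcal/mol at ωB97X-D/def2-SVP and 37.2 kcal/mol at ωB97M-V/def2-TZVP.

Each of these can also be set beside the number from the method that produced the geometries. Set against B3LYP-D3(BJ)/def2-SVP, M06-2X/6-31G(d)//B3LYP-D3(BJ)/def2-SVP lowers the barrier, counted from the reactant at its lowest located minimum, by 3.7 kcal/mol, both in electronic energy in the gas phase. Next, set against B3LYP-D3(BJ)/def2-SVP, M06-2X/def2-TZVP//B3LYP-D3(BJ)/def2-SVP lowers the barrier, counted from the reactant at its lowest located minimum, by 4.1 kcal/mol, both in electronic energy in the gas phase. Finally, set against B3LYP-D3(BJ)/def2-SVP, ωB97X-D/def2-SVP//B3LYP-D3(BJ)/def2-SVP moves the barrier, counted from the reactant at its lowest located minimum, by 0.0 kcal/mol, which counts as about the same, both in electronic energy in the gas phase.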